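A: Start with the ring in `CC(=O)N(C)[C:9]1=[C:3](C)[C:8](=[O:4])[C:2](=[O:1])[O:5]1>>CC(=O)N(C)[C:9]([C:3](C)=[C:8]=[O:4])=[O:5].[C-:2]#[O+:1]`. C9 carries a nitrogen with a methyl group and an acetyl group on it, and C3 next door carries a methyl group. C8 bears the carbonyl oxygen O4, C2 bears the carbonyl oxygen O1, and O5 sits between C2 and C9. The ring as drawn has five atoms.

B: And what happens to it?

A: The step drawn here, read from left to right, is a loss of carbon monoxide from a furan-2,3-dione to an alpha-oxoketene.

B: Which bonds does that take?

A: O5-C2 breaks and C2-C8 breaks, so C2 leaves with O1. O5-C9 rises to a double bond, C8-C3 rises to a double bond, C2-O1 rises to a triple bond, and C3-C9 drops to a single bond.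

B: What would one expect from the structures alone?

A: The forecaster reasoned that the nitrogen on C9 would push electron density into the C3-C9 double bond and make C9 eager to take O5 as a carbonyl. O5 should therefore pull away from C2 first, and C2-C8 should wait for the ketene to form. The forecaster pictured a single stage under a single barrier. It reasoned that the nitrogen and the weak bond between the two adjacent carbonyl carbons would both bring that barrier down. The forecaster thought that the ketene and the new carbonyl would be only partly developed at the moment of ring opening; that would put the transition state near the middle of the path.

B: Then let us walk the path. What do the energies and bond orders mean here?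

A: Unless something else is named, an energy here is an electronic energy at B3LYP-D3(BJ)/def2-SVP in the gas phase, and a barrier is counted from the minimum at the reactant end of the path. Bond orders are Wiberg bond orders in the IAO basis.

B: Where do O5-C2 and C2-C8 stand at the first point?

A: 3% into the stretch of the path in which the bonds change, the electronic energy at B3LYP-D3(BJ)/def2-SVP in the gas phase stands at 6.8 kcal/mol above the minimum at the reactant end of the path; O5-C2 is 1.51 Å long (bond order 0.83), C2-C8 is 1.60 Å long (0.85).

B: Where does the transition state lie?

A: The transition state comes at 51% of the stretch of the path in which the bonds change. The blind forecast that the transition state would be central does not hold: judged by how far the bond changes have come, the transition state is late.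

B: How high is it?

A: The climb comes out as a 28.8 kcal/mol barrier in electronic energy above the minimum at the reactant end of the path at B3LYP-D3(BJ)/def2-SVP in the gas phase. Beside it stands a 26.7 kcal/mol barrier in electronic energy above the minimum at the reactant end of the path at ωB97M-V/def2-TZVP//B3LYP-D3(BJ)/def2-SVP in the gas phase. On the height of that saddle, the blind forecast of 30.0 kcal/mol for the barrier in electronic energy above the minimum at the reactant end of the path at B3LYP-D3(BJ)/def2-SVP in the gas phase was 1.2 kcal/mol too high, which counts as a hit.

B: Do O5-C2 and C2-C8 change together or one after the other?

A: O5-C2 is half changed at 23% of the stretch of the path in which the bonds change, and C2-C8 is half changed at 45% of that stretch. The blind forecast that O5-C2 would change before C2-C8 along the path holds: along the path C2-C8 lags behind O5-C2. For the profile as a whole, the forecast that the path would run in one stage holds: the path has a single stage.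

B: And O5-C2 and C2-C8 at the last point of that stretch?

A: 99% into the stretch of the path in which the bonds change, the electronic energy at B3LYP-D3(BJ)/def2-SVP in the gas phase stands at 23.3 kcal/mol above the minimum at the reactant end of the path; O5-C2 is 2.50 Å long (bond order 0.06), C2-C8 is 2.69 Å long (0.05). At 99% of that stretch the path is not yet at its end: the energy there lies 5.6 kcal/mol above the minimum at the product end of the path. Next comes a reaction energy in electronic energy between the minima at the two ends of the path at B3LYP-D3(BJ)/def2-SVP in the gas phase that comes to 17.7 kcal/mol. On the same geometries the more reliable ωB97M-V/def2-TZVP gives this step a reaction energy of +10.0 kcal/mol.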